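`C[O:9][C:8](C)(C)[CH:6](N)[CH2:5]N`

The bonds to be made and broken join C5, C6, C8 and O9 in `C[O:9][C:8](C)(C)[CH:6](N)[CH2:5]N>>C[O:9][CH:6](N)[C:8](C)(C)[CH2:5]N`. The class of this step gathers steps that start from one molecule, drawn from two public data sets and recomputed alike, in each of which, as here, a carbon-carbon bond forms, a carbon-oxygen bond forms, a carbon-carbon bond breaks and a carbon-oxygen bond breaks. For the class it counts which bonds change and which of them share an atom, nothing else in the molecule; no member has more than 10 non-hydrogen atoms.

What is the starting molecule? It is an open-chain amine with two primary amino groups and one ether oxygen, and it holds no ring. C8 is a quaternary carbon: it bears two methyl groups and the methoxy oxygen O9, and it is bonded to C6. C6 bears one hydrogen and a primary amino group, and it is bonded on its other side to C5. C5 is a methylene carbon that carries the second primary amino group.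

What changes between these atoms? C6-C5 breaks and C8-O9 breaks; C8-C5 forms and C6-O9 forms. At the saddle point the reacting atoms form a ring of four atoms.

What is new in the product? C8 bears C5 in place of O9, and all four of its bonds now go to carbon. C6 bears O9 in place of C5, so its amino group and the methoxy oxygen share one carbon, which also carries a hydrogen. The product is an open chain again.

The geometries come from B3LYP-D3(BJ)/def2-SVP; the barriers, electronic energies in the gas phase, count from the minimum at the reactant end of the path. From B3LYP-D3(BJ)/def2-SVP to ωB97M-V/def2-TZVP this step's barrier goes from 73.8 kcal/mol to 82.7 kcal/mol: by +8.9 kcal/mol. The class's own record, 95 steps computed alike: a median move of +4.9 kcal/mol, eight of ten from +1.5 kcal/mol to +8.1 kcal/mol: this step lies over the upper end of that span. For a next step of this class computed alike, add the class's median to its barrier at B3LYP-D3(BJ)/def2-SVP and allow 3.4 kcal/mol either way for the barrier at ωB97M-V/def2-TZVP: the sum lay that near in eight of ten or more of the steps counted. If nothing is added, this step's barrier at B3LYP-D3(BJ)/def2-SVP is 8.9 kcal/mol off the one at ωB97M-V/def2-TZVP; once the median is added the distance is 4.0 kcal/mol (the sum: 78.7 kcal/mol): outside the allowance. This step is one of the 95 steps counted.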